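`CC/[N:3]=[C:1](\C)[N:7](CC(=O)OC)[C:9](C)=O`

Look at the bonds to be made and broken between N3, N7 and C9 in `CC/[N:3]=[C:1](\C)[N:7](CC(=O)OC)[C:9](C)=O>>CC[N:3](/[C:1](C)=[N:7]/CC(=O)OC)[C:9](C)=O`. As drawn, from left to right, this step is a 1,3-shift of an acyl group between the two nitrogens of an amidine. What is the molecule on the left? It is an amidine in which C1 carries a methyl group, a double bond to N3 and a single bond to N7. N3 bears an ethyl group. N7 bears two other groups: a methylene that carries a methyl ester group, and the acetyl group whose carbonyl carbon is C9. And the molecule on the right? It is an isomer of the left-hand molecule and an amidine again, with the acetyl group on N3 beside the ethyl group, and with N7 bonded to C1 and the methylene alone. Which bonds change? C9-N3 forms and C9-N7 breaks, and C9 passes from N7 to N3. Within the amidine unit, N7-C1 rises to a double bond and C1-N3 drops to a single bond.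

Every barrier here is an electronic energy at B3LYP-D3(BJ)/def2-SVP; no structure was relaxed in a solvent model: each such model acts on the gas-phase geometries as they are; each barrier stands above the reactant at its lowest located minimum. The barrier of this step is 30.0 kcal/mol in the gas phase, 27.1 kcal/mol in a conductor-like polarizable continuum model of acetonitrile: a change of -2.9 kcal/mol. Across the 86 steps counted in this class, the same change of medium shifts the barrier by -2.1 kcal/mol in the median, and by -3.8 kcal/mol to -0.8 kcal/mol in eight of ten; this step, itself counted, lies within that span. With a further step of the class in view, the barrier in the gas phase less 2.1 kcal/mol serves as the estimate of the one in the conductor-like model of acetonitrile; the margin on that is 1.7 kcal/mol, the span's greatest distance from the median; no error of a continuum model is in that margin, only the spread of the shift; at 1.7 kcal/mol the margin is over half of the median's 2.1 kcal/mol: the rule says which way the barrier shifts rather than how far. This step's barrier by the rule is 30.0 kcal/mol less 2.1 kcal/mol, which is 27.9 kcal/mol, and the calculation in the conductor-like model of acetonitrile has 27.1 kcal/mol, a distance of 0.8 kcal/mol, inside the margin; with nothing taken off the gap would be 2.9 kcal/mol.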